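The drawn reaction is `C1(C(c2c(cccc2)/C(=N/c2ccc(cc2)F)C=1)=O)OC[C:9]#[CH:5].c1cc(ccc1C[N:1]=[N+:7]=[N-:3])F>>C1(C(c2ccccc2/C(=N/c2ccc(F)cc2)C=1)=O)OC[c:9]1[cH:5][n:3][n:7][n:1]1Cc1ccc(cc1)F`. The substrate carries a terminal alkyne. C5 bears one hydrogen, and C9 bears a methylene group tied through an ether oxygen to the ring system. The fluorobenzyl azide carries the chain N1, N7, N3, with N1 on the benzylic carbon and N3 at the open end. C5-N3 and C9-N1 are absent from the reactants and present in the product. C5 stays bonded to C9 and the three nitrogens stay in a chain, so a ring closes.

The reaction is a cycloaddition of an azide to a terminal alkyne that gives the 1,5-triazole.

What should the structures suggest about the height of this step? The forecaster was shown the drawings, the changing bonds, the method and what was asked, and no number. The forecaster reasoned that the alkyne would be essentially unactivated. It thought the methylene and the ether oxygen would insulate the alkyne from the ring system. The forecaster expected the cost of bending the azide and the alkyne to make up the bulk of the barrier. The forecaster thought that contacts between the two partners would be partly lost at the compact transition state. That loss should raise the barrier slightly, and the orientation drawn should add a little more.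

And what should the two forming bonds look like at the saddle point? The forecaster reasoned that the benzyl group on N1 and the group on C9 would press against each other. C9-N1 should therefore stay the longer of the two. The forecaster expected N3 to approach C5 more closely, with nothing pressing there.

Behind both geometries and energies stands the neural network potential OrbMol v2. The potential mimics ωB97M-V/def2-TZVPD. Geometries and energies both include a correction from a small network taught on similar steps at the potential's target DFT level. Gas-phase electronic energy is meant, counted from the complex of the two partners.

How high is the step? The calculation gives a barrier that comes to 24.8 kcal/mol. The blind forecast of 24.0 kcal/mol for the barrier lay 0.8 kcal/mol too low. The barrier is counted from a single conformer and arrangement of the partners, and a lower one may exist.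

How do the two sides of the reaction compare? Between them stands a reaction energy that comes to -69.3 kcal/mol from one end of the path to the other.

What do the bonds look like at the transition state? GFN2-xTB gave charges and Wiberg bond orders. For the two new bonds the calculation gives C5-N3 with a bond order of 0.31 at the saddle and C9-N1 with a bond order of 0.24. The same structure has C5-C9 with a bond order of 2.58, N1-N7 with a bond order of 1.48 and N7-N3 with a bond order of 2.04.

Has charge moved between the partners? The substrate has given up electron density at the saddle point, and the fluorobenzyl azide has taken up electron density at the transition state.

How close do the reacting atoms stand on the terminal carbon? The optimised structures have C5-N3 of length 1.36 Å at the end of the path and a C5-N3 distance of 2.07 Å in the transition state. The forecast of 2.05 Å for C5-N3 ended up 0.02 Å too short.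

And on the carbon that bears the methylene group? Here the computation finds C9-N1 at 1.35 Å at the path's product end and a C9-N1 distance of 2.18 Å in the transition structure. The forecast of 2.20 Å for C9-N1 ended up 0.02 Å too long.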